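What could the forecaster see, and what not? It saw the drawn reaction `[H]/[N:9]=[C:4](\N)O[CH2:3][C:7](=O)O>>N[C:4]1([NH:9][C:7](=O)O)O[CH2:3]1`, the bonds that change, and the method and medium that were to be used. It saw no number from the calculation.

What do the structures themselves say? In the reactant `[H]/[N:9]=[C:4](\N)O[CH2:3][C:7](=O)O` the carbon C4 is double-bonded to the imino nitrogen N9 and also carries an amino group and an ether oxygen. That oxygen is bonded to the methylene carbon C3, and C3 holds the carboxyl carbon C7. In the product `N[C:4]1([NH:9][C:7](=O)O)[CH2:3]O1` the C3-C4 bond forms, so a three-membered ring of C3, C4 and the oxygen closes. The C7-N9 bond forms and the C3-C7 bond breaks, so the carboxyl group sits on nitrogen. C4-N9 drops to a single bond. The reacting atoms C3, C4, N9 and C7 make a ring of four atoms at the transition state.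

How high did the forecaster think the barrier would be? The forecaster reasoned that a carbon-carbon bond is given up for a bond from nitrogen to the carboxyl carbon inside a tight four-membered arrangement. It reasoned that the methylene carbon would have to attack a carbon that the migrating group is pulling on as well. The forecaster judged this a forbidden-looking shift of an acyl group, and the barrier was expected to be of the size usual for such shifts.

Where did it place the transition state? The forecaster held that the small ring with two heteroatom substituents on one carbon would put the product above the reactant. The transition state should therefore look like the product, in the forecaster's view.

What lengths did it guess? The forecaster expected C3-C4 to stay stretched beyond a normal single bond, because it thought the small ring would be only partly made. It guessed that C7-N9 would be somewhat shorter than C3-C4, since the nitrogen lone pair should engage the carboxyl carbon readily.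

What does the geometry of the saddle point look like? The calculation gives 2.00 Å for C3-C4 and 1.44 Å for C7-N9 and 2.29 Å for C3-C7 at the transition state.

How far has each bond come? Here by bond order is meant the Wiberg bond order in the IAO basis, by charge the IAO charge, at B3LYP-D3(BJ)/def2-SVP on the data set's geometries. On the two forming bonds, the bond order of C7-N9 at the transition state, 0.94, is larger than that of C3-C4, 0.31. In shares of the whole change, C3-C4 stands at 33% of its change in bond order at the transition state, and C7-N9 stands at 82% of its change in bond order. For the breaking bond, C3-C7 stands at 75% of its change in bond order. On average, the three forming and breaking bonds have made 63% of their change in bond order on average.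

What about the energies? A word on convention comes before them: energies are given in electronic energy at B3LYP-D3/TZVP in the gas phase, unless something else is named, and a barrier is counted from the reactant as the data set optimised it on its own. The energies are the RGD1 data set's own, at B3LYP-D3/TZVP; the set assigned the saddle point to this reaction with a trained classifier and reports no path followed from it at a DFT level; bond orders and charges are ours, at B3LYP-D3(BJ)/def2-SVP on the data set's geometries. The calculation gives a 71.3 kcal/mol barrier in electronic energy at B3LYP-D3/TZVP in the gas phase (above the reactant as the data set optimised it on its own). Between the two sides it gives a reaction energy of 14.0 kcal/mol in electronic energy at B3LYP-D3/TZVP in the gas phase (between the molecules of the two sides, each as the data set optimised it on its own). For the way back it gives a reverse barrier of 57.3 kcal/mol in electronic energy at B3LYP-D3/TZVP in the gas phase (above the product as the data set optimised it on its own).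

What became of the guesses? On the barrier, the blind forecast of 75.0 kcal/mol for the barrier in electronic energy at B3LYP-D3/TZVP in the gas phase (above the reactant as the data set optimised it on its own) came out 3.7 kcal/mol too high. On the position of the saddle point, the blind forecast that the transition state would be late holds: this is a late transition state. On the ring-closing bond, the blind forecast of 1.95 Å for C3-C4 at the transition state came out 0.05 Å too short, which counts as a hit. On the bond to nitrogen, the forecast of 1.85 Å for C7-N9 came out 0.41 Å too long.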